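Two bonds have to be made in `[CH2:4]=[N+:9]=[N-:2].c1ccc([C:3](c2ccccc2)=[S:8])cc1>>c1ccc([C:3]2(c3ccccc3)[N:2]=[N:9][CH2:4][S:8]2)cc1`: C4-S8 and N2-C3. No bond is lost outright. C4-N9 drops to a single bond. S8-C3 drops to a single bond. N9-N2 is drawn double on both sides.

The left-hand partner, `[CH2:4]=[N+:9]=[N-:2]`, is a chain of three atoms apart from its hydrogens: C4 carries two hydrogens and is bonded to N9, and N9 is bonded to the terminal nitrogen N2. As drawn, N9 bears a formal positive charge and N2 a formal negative charge. The right-hand partner, `c1ccc([C:3](c2ccccc2)=[S:8])cc1`, has C3 bonded to two phenyl rings and to S8.

In `c1ccc([C:3]2(c3ccccc3)[N:2]=[N:9][CH2:4][S:8]2)cc1` the formal charges are gone. The drawn product holds a five-membered ring. Going round it, one meets C3, N2, N9, C4 and S8. C3 keeps both phenyl rings and now has four single bonds. C4 keeps its two hydrogens. S8 ends up bonded to C3 and C4, and N2 to C3 and N9. So each end of the three-atom chain meets one end of the double bond of the partner: C4 meets S8, and N2 meets C3.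

As drawn, from left to right, this step is a 1,3-dipolar cycloaddition of a diazo compound to a thiocarbonyl group. The other way round in which these two partners could join is not computed here, so this calculation says nothing on which way round is preferred.

Now to the path itself, where two conventions apply: what follows is electronic energy at B3LYP-D3(BJ)/def2-SVP in the gas phase wherever nothing else is named, with each barrier counted from the complex of the two partners, and bond orders are Wiberg bond orders in the IAO basis and charges are IAO charges.

Where on the path does the transition state lie? The transition state lies at 45% of the stretch of the path in which the bonds change. The bonds to watch there are C4-S8 and N2-C3. 45% into the stretch of the path in which the bonds change, the electronic energy at B3LYP-D3(BJ)/def2-SVP in the gas phase stands at 10.1 kcal/mol above the complex of the two partners; C4-S8 is 2.36 Å long (bond order 0.40), N2-C3 is 2.36 Å long (0.26).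

How high is the barrier? The climb comes out as a barrier in electronic energy above the complex of the two partners at B3LYP-D3(BJ)/def2-SVP in the gas phase that comes to 10.1 kcal/mol. Beside it stands a barrier in electronic energy above the complex of the two partners at ωB97M-V/def2-TZVP//B3LYP-D3(BJ)/def2-SVP in the gas phase that comes to 10.8 kcal/mol.

How far have the two forming bonds come at the transition state? The two forming bonds have made 34% of their change in bond order at the transition state, on average: by that measure (under 40% early, over 60% late) it is early; where it lies on the way, in per cent of the stretch, is another measure. The path has a single stage.

Now back to C4-S8 and N2-C3, the two bonds of the new ring that join the partners. 97% into the stretch of the path in which the bonds change, the electronic energy at B3LYP-D3(BJ)/def2-SVP in the gas phase stands at 10.7 kcal/mol below the complex of the two partners; C4-S8 is 1.85 Å long (bond order 0.95), N2-C3 is 1.64 Å long (0.84).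

The point at 97% of that stretch is not the path's end: its energy stands 4.9 kcal/mol above the minimum at the product end of the path. The calculation gives a reaction energy in electronic energy between the minima at the two ends of the path at B3LYP-D3(BJ)/def2-SVP in the gas phase that comes to -15.6 kcal/mol. This step's reaction energy is better taken from ωB97M-V/def2-TZVP, which on the same geometries gives -25.2 kcal/mol.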